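`C[N+:7]([CH-:8][C:9](C1CCC1)=[CH2:6])=[CH2:3]`

What does swapping the cyclobutyl group on C9 for a fluoro group do to this ring closure?

Let us begin with what both reactions share. Each starts from the same open chain of five atoms, C3, N7, C8, C9 and C6, with a methyl group on N7. Here is the cyclobutyl member, `C[N+:7]([CH-:8][C:9](C1CCC1)=[CH2:6])=[CH2:3]>>C[N:7]1[CH:8]=[C:9](C2CCC2)[CH2:6][CH2:3]1`, and here the fluoro member, `C[N+:7]([CH-:8][C:9](F)=[CH2:6])=[CH2:3]>>C[N:7]1[CH:8]=[C:9](F)[CH2:6][CH2:3]1`. N7 carries a formal positive charge and C8 a formal negative one. In both reactions C3-C6 forms, N7-C3 drops to a single bond, C9-C6 drops to a single bond and C8-C9 rises to a double bond. Each product is a five-membered ring.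

One thing differs: the group on C9. It sits on an atom of C8-C9 and C9-C6, and C6, one end of the new bond, is bonded to C9.

What happens to the barrier? How far has the new bond come at each transition state? Where does each reaction end? What charge sits at the two ends of the new bond?

The energies come first: what follows is electronic energy at ωB97M-V/def2-TZVP on geometries from B3LYP-D3(BJ)/def2-SVP in the gas phase wherever nothing else is named, with each barrier counted from the reactant at its lowest located minimum. In the calculation, going from the cyclobutyl member to the fluoro member raises the barrier in electronic energy above the reactant at its lowest located minimum at ωB97M-V/def2-TZVP//B3LYP-D3(BJ)/def2-SVP in the gas phase by 1.7 kcal/mol, from 10.2 kcal/mol to 11.9 kcal/mol.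

Now look at the transition state of each member. The bond orders are of Wiberg's kind, in the IAO basis and the charges are IAO charges, at B3LYP-D3(BJ)/def2-SVP. Take the new bond, C3-C6. How far has it come in each member? The share of its change in bond order that C3-C6 has made at the transition state of the cyclobutyl member, 32%, and that at the transition state of the fluoro member, 34%, are about the same. On the position along the path, the transition state is early in both members.

Look next at the two rings: the cyclobutyl member ends in `CN1C=C(C2CCC2)CC1` and the fluoro member in `CN1C=C(F)CC1`. Where does each reaction end in energy? The calculation has it that the reaction energy in electronic energy between the separate, relaxed molecules of the two sides at ωB97M-V/def2-TZVP//B3LYP-D3(BJ)/def2-SVP in the gas phase for the cyclobutyl member, -45.1 kcal/mol, is lower than that for the fluoro member, -37.9 kcal/mol.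

Then the two ends of the new bond. What charge does C3 carry in each transition state? The charge on C3 at the transition state of the fluoro member, -0.23 e, is more positive than that at the transition state of the cyclobutyl member, -0.27 e. And C6, the direct neighbour of C9? The charge on C6 at the transition state of the fluoro member, -0.40 e, is more negative than that at the transition state of the cyclobutyl member, -0.36 e.

Does the charge on C6 at the transition state go along with the barrier in this pair?

In this pair the lower barrier in electronic energy above the reactant at its lowest located minimum at ωB97M-V/def2-TZVP//B3LYP-D3(BJ)/def2-SVP in the gas phase goes with the less negative charge on C6 at the transition state.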